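Here is today's step, so read it with me before we say anything about it: `Nc1nc(O)c2c(n1)NC[C@H](CC[N:4](CCC[CH2:2][Br:8])[C@H]1CC[C@@H](C(=O)O)CC1)N2>>Nc1nc(O)c2c(n1)NC[C@H](CC[N+:4]1([C@H]3CC[C@@H](C(=O)O)CC3)CCC[CH2:2]1)N2.[Br-:8]`. The forecaster reasoned that the lone pair of N4 would attack C2 from the side opposite Br8. Now check the drawing yourself. N4 bears a chain of four carbons, and C2 at the far end of that chain carries Br8. The drawing shows a displacement of bromide by an amine of the same chain, which closes a ring. Count the new ring in the product and you get five atoms. Its nitrogen bears a formal positive charge, and bromide stands apart as an anion.

What would make this hard? The forecaster reasoned that a neutral molecule would have to produce separated charges here. It assumed that only the attraction between the developing ammonium centre and the departing bromide would stabilise them. So what should the transition state look like? The forecaster expected C2-Br8 to be strongly stretched there, and it expected N4-C2 to be fairly short. What should help? The forecaster argued that bromide would be a good leaving group and that the primary carbon C2 would be unhindered. It thought that a trialkylamine would be a better nucleophile than ammonia. The forecaster judged that a large molecule would help to disperse the charge. The forecaster inferred that closing a ring within one molecule would lose little translational entropy and freeze only a few chain rotations. The forecaster guessed a barrier from these costs and offsets, and it guessed one length for each changing bond at the transition state.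

Now to the calculation: counting starts at the reactant-side minimum, in gas-phase free energy (low modes after Grimme, 298 K, 1 atm), where nothing else is named. OrbMol v2 (a neural network potential) gave the energies and structures. How high is the climb? The step faces a 24.7 kcal/mol barrier. The blind guess of 22.0 kcal/mol for the barrier was 2.7 kcal/mol too low. Comparing the two sides of the step, you get a 5.8 kcal/mol reaction energy from one end of the path to the other, where the products remain together as an ion pair. A single initial conformer lies behind the barrier.

Turn to the bonding itself: bond orders are Wiberg's, computed with GFN2-xTB. The optimised structure shows a bond order of 0.34 for N4-C2 at the transition state, next to a bond order of 0.53 for C2-Br8. And the lengths? Look at the breaking bond, where the calculation shows C2-Br8 at 1.95 Å at the path's start and C2-Br8 at 2.52 Å at the saddle. The guess of 2.60 Å for C2-Br8 ended up 0.08 Å too long. The forming bond is the other one to read, with N4-C2 of length 1.53 Å in the path's last minimum and N4-C2 at 2.05 Å at the transition state. The guess of 2.10 Å for N4-C2 ended up 0.05 Å too long. The potential stands in for ωB97M-V in def2-TZVPD. The uphill reaction energy belongs to the gas phase. A polar solvent stabilises the ammonium and bromide ions, and there such a ring closure runs downhill.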